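`C=C[N:9]=[N+:3]=[N-:6].FC(F)(F)C[C:2]#[CH:5]>>C=C[n:9]1[n:3][n:6][cH:5][c:2]1CC(F)(F)F`

`C=C[N:9]=[N+:3]=[N-:6].c1coc(C[C:2]#[CH:5])n1>>C=C[n:9]1[n:3][n:6][cH:5][c:2]1Cc1ncco1`

The two reactions drawn here belong to one class: read from left to right, each is a 1,3-dipolar cycloaddition of an azide to an alkyne.

The single change between the two structures lies in the alkyne: the trifluoromethyl group of the trifluoromethyl member stands as an oxazol-2-yl group in the oxazol-2-yl member. Everything else is drawn alike. One partner in each reaction is vinyl azide, a chain of three nitrogens with the vinyl group on N9, N3 in the centre and N6 at the end. The other partner is a terminal alkyne with the triple bond C2-C5: C5 bears a hydrogen and C2 bears a methylene carbon. That methylene carbon carries the changed group, and so it stands between this group and the reacting atom C2. In the trifluoromethyl member the group is a carbon bearing three fluorines; in the oxazol-2-yl member it is a five-membered ring of three carbons, one oxygen and one nitrogen, attached through the carbon between the oxygen and the nitrogen. In both reactions two bonds form, N9-C2 and N6-C5, and no bond is drawn as breaking. Each product is a triazole, a five-membered ring running N9, N3, N6, C5, C2, with the vinyl group on N9, a hydrogen on C5, and the methylene carbon and its group on C2.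

Each structure is the one optimised at B3LYP-D3(BJ)/def2-SVP, whatever the level of its energy; the kind of energy and the medium stay the same throughout: electronic energy, in the gas phase; no lower barrier is named where the two lie within 1.0 kcal/mol; a barrier means, for both members, the height above the separated molecules.

At B3LYP-D3(BJ)/def2-SVP one finds a barrier of 13.9 kcal/mol for the trifluoromethyl member and of 10.9 kcal/mol for the oxazol-2-yl member: the oxazol-2-yl member has the lower one, by 3.0 kcal/mol.

At ωB97M-V/def2-TZVP the barrier is 20.2 kcal/mol for the trifluoromethyl member and 18.1 kcal/mol for the oxazol-2-yl member: the oxazol-2-yl member has the lower one, by 2.1 kcal/mol.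

Going from B3LYP-D3(BJ)/def2-SVP to ωB97M-V/def2-TZVP, the barrier of the trifluoromethyl member moves by +6.3 kcal/mol, that of the oxazol-2-yl member by +7.2 kcal/mol; the oxazol-2-yl member's barrier less the trifluoromethyl member's makes a gap of -3.0 kcal/mol before the change and of -2.1 kcal/mol after, a move of 0.9 kcal/mol.

Across 420 counted pairs of 327 reactions in this class, barriers move by 6.0 kcal/mol in the median, gaps by 0.4 kcal/mol, each taken without its sign; in eight of ten pairs the gap moves by 0.7 kcal/mol at most; among the 226 pairs with a called gap at B3LYP-D3(BJ)/def2-SVP the order is the same at ωB97M-V/def2-TZVP for 192, the other way round for 1 and too close to call for 33; the count holds this pair too.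

If a further pair of this class is in question, the gap at ωB97M-V/def2-TZVP is estimated as the gap at B3LYP-D3(BJ)/def2-SVP, plus or minus 0.7 kcal/mol in eight cases of ten; a single barrier is another matter: its median move, 6.0 kcal/mol, is at least twice the gap's, 0.4 kcal/mol; how true either level is lies outside these numbers.

For this pair the gap's move is 0.9 kcal/mol: beyond the 0.7 kcal/mol of eight in ten; the order of the two holds, with the oxazol-2-yl member the lower at B3LYP-D3(BJ)/def2-SVP as at ωB97M-V/def2-TZVP.

How often such an estimate holds was counted on some computed cases of the class; for further cases it may hold less often.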